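`CC(=O)/[CH:4]=[N+:7](\C)[CH2-:8].O=C[CH:1]=[CH2:5]`

An acetyl group sits on C4 of `CC(=O)/[CH:4]=[N+:7](\C)[CH2-:8]`, and a methyl group sits on N7, the neighbour of C4. N7 carries a formal positive charge and a double bond to C4, while C8, its other carbon neighbour, is a methylene carbon with a formal negative charge. The formal charges of this dipole cancel. In `O=C[CH:1]=[CH2:5]` a formyl group sits on C1, and C5, joined to C1 by a double bond, is a terminal methylene carbon. The whole step is drawn as `CC(=O)/[CH:4]=[N+:7](\C)[CH2-:8].O=C[CH:1]=[CH2:5]>>CC(=O)[C@H:4]1[N:7](C)[CH2:8][C@@H:1](C=O)[CH2:5]1`.

As drawn, from left to right, this step is a 1,3-dipolar cycloaddition of an azomethine ylide to an alkene.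

The bonds C4-C5 and C8-C1 form, and C5-C1 drops to a single bond. C5 becomes bonded to C4, which bears the acetyl group, and C1, which bears the formyl group, becomes bonded to C8. The drawn product `CC(=O)[C@@H:4]1[CH2:5][C@H:1](C=O)[CH2:8][N:7]1C` is a five-membered ring with one nitrogen and four carbons. In it N7 is neutral and holds three single bonds, to C4, C8 and the methyl group. C4 and C1 are stereocentres, and each keeps its carbonyl substituent and one hydrogen. The two carbonyl groups stay intact as drawn: their carbon-oxygen double bonds neither form nor break. The calculation follows the endo transition state, with the formyl group as the reference group.

The level is B3LYP-D3(BJ)/def2-SVP in the gas phase and the energies are given in electronic energy, unless something else is named; a barrier is counted from the complex of the two partners. Bond orders are Wiberg bond orders in the IAO basis. The pairs of atoms to look at are C4 with C5 and C8 with C1. 1% of the way along the stretch of the path in which the bonds change the electronic energy at B3LYP-D3(BJ)/def2-SVP in the gas phase lies 0.9 kcal/mol above the complex of the two partners; C4-C5 measures 2.61 Å (bond order 0.14), C8-C1 measures 2.77 Å (0.08).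

Where does the transition state lie? The transition state comes at 32% of the stretch of the path in which the bonds change. The path runs in one stage. How high is the barrier of this step? The calculation gives a barrier of 2.8 kcal/mol at B3LYP-D3(BJ)/def2-SVP in the gas phase, in electronic energy, above the complex of the two partners. Beside it stands a barrier of 3.7 kcal/mol at ωB97M-V/def2-TZVP//B3LYP-D3(BJ)/def2-SVP in the gas phase, in electronic energy, above the complex of the two partners. Is this transition state early or late? Early or late is judged here by the bond orders: on average the two forming bonds have come 25% of their way at the transition state (early under 40%, late over 60%), which makes it early; the place on the way, in per cent of the stretch, is a second measure.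

What lengths and bond orders do C4-C5 and C8-C1 reach toward the close of the stretch? 97% of the way along the stretch of the path in which the bonds change the electronic energy at B3LYP-D3(BJ)/def2-SVP in the gas phase lies 31.3 kcal/mol below the complex of the two partners; C4-C5 measures 1.61 Å (bond order 0.93), C8-C1 measures 1.69 Å (0.87). The point at 97% of that stretch is not the path's end: its energy stands 5.0 kcal/mol above the minimum at the product end of the path. The step as a whole has a reaction energy of -36.3 kcal/mol at B3LYP-D3(BJ)/def2-SVP in the gas phase, in electronic energy, between the minima at the two ends of the path. For steps of this kind the more reliable ωB97M-V/def2-TZVP puts the reaction energy about 9 kcal/mol lower than B3LYP-D3(BJ)/def2-SVP does, which would make it about -45 kcal/mol for this step.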